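What happens to the bonds in the step `COC(=O)[C:1]#[N+:3][N-:8]C.C[CH:5]=[O:7]>>COC(=O)[C:1]1=[N:3][N:8](C)[C@H:5](C)[O:7]1`, and how far does its barrier depend on the kind of calculation? As drawn, from left to right, this step is a 1,3-dipolar cycloaddition of a nitrile imine to a carbonyl group. Two bonds have to be made, C1-O7 and N8-C5. Alongside them, O7-C5 drops to a single bond, and C1-N3, drawn as a triple bond in the nitrile imine, is a double bond in the product. The nitrile imine is a chain of C1, N3 and N8, with a positive formal charge on N3 and a negative one on N8. C1 carries the methyl ester group, and N8 carries a methyl group. The partner is acetaldehyde: C5 is its carbonyl carbon, bearing a methyl group and a hydrogen, and O7 is its carbonyl oxygen. The new bonds close a five-membered ring made of two carbons, two nitrogens and one oxygen, in which the formal charges are gone. C5 now bears O7 and N8 beside its methyl group and hydrogen, and is a stereocentre drawn with one configuration. Geometries from B3LYP-D3(BJ)/def2-SVP; on them electronic energies in the gas phase, barriers from the separated molecules. This step's barrier is 4.3 kcal/mol at B3LYP-D3(BJ)/def2-SVP and 7.8 kcal/mol at B3LYP-D3(BJ)/def2-TZVP: it moves by +3.5 kcal/mol. The class's own record, 46 steps computed alike: a median move of +3.1 kcal/mol, eight of ten from +2.4 kcal/mol to +5.0 kcal/mol: this step lies inside that span. The barrier at B3LYP-D3(BJ)/def2-TZVP of a next step computed alike is estimated by its barrier at B3LYP-D3(BJ)/def2-SVP with the class's median added, give or take 1.9 kcal/mol: of the steps counted, eight of ten or more bear that out. With nothing added this step's barriers at B3LYP-D3(BJ)/def2-SVP and at B3LYP-D3(BJ)/def2-TZVP lie 3.5 kcal/mol apart; once the median is added the distance is 0.4 kcal/mol (the sum: 7.4 kcal/mol): within the allowance. This step is itself among the 46 steps counted.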